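Note to self, bonds to make and break in `O=[C:5]=[CH:9]c1cccs1.C(c1cccs1)=[C:6]=[O:4]>>O=[C:5]1[C@@H:9](c2cccs2)/[C:6](=C/c2cccs2)[O:4]1`: C9-C6 and C5-O4 are the two that form.

The step drawn here, read from left to right, is a [2+2] cycloaddition of two ketenes to a 4-alkylidene beta-lactone (the diketene type).

Both reactants are the same molecule, a ketene with a thiophene ring on its terminal carbon, but the labels give the two copies different jobs. In the left-hand copy the labelled atoms are C5, the central ketene carbon, and C9, the terminal carbon, which carries the thiophene ring and one hydrogen. In the right-hand copy they are C6, the central ketene carbon, and O4, its oxygen; the terminal carbon there has no label. C9-C5 drops to a single bond. C6-O4 drops to a single bond. The new C9-C6 bond joins the terminal carbon of one ketene to the central carbon of the other, and the new C5-O4 bond closes a four-membered ring of C5, C9, C6 and O4. The product is one molecule, a cyclic ester with O4 as its ring oxygen and C5 as its carbonyl carbon. C9 is now a stereocentre, drawn with one defined configuration. C6 carries the second thiophene ring by way of an exocyclic double bond to the unlabelled carbon, and that double bond is drawn with a defined geometry.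

Each reaction energy is the difference between the separate, relaxed molecules of the two sides: what the product side has, less what the reactant side has; in this class two molecules become one; energies, geometries and harmonic frequencies alike come from B3LYP-D3(BJ)/def2-SVP, gas phase. This step has an electronic reaction energy of -30.4 kcal/mol; with zero-point energy it stands at -26.1 kcal/mol: a correction of +4.3 kcal/mol. The correction is a change in zero-point energy, the energy that every vibration keeps even at absolute zero: where two molecules join, part of their translation and rotation turns into new vibrations, which add to the product side's zero-point energy. Across all classes, over 22,029 computed steps in which two molecules become one (none larger than 28 non-hydrogen atoms), the correction has a median of +4.5 kcal/mol, and four in five lie between +3.4 kcal/mol and +5.6 kcal/mol; without a class to go by, the estimate is the electronic reaction energy plus 4.5 kcal/mol, give or take 1.1 kcal/mol. That count is mostly of cycloadditions, though, and a whole class of any kind can lie outside its margin. Narrowed to this class (134 counted steps) the median correction is +4.1 kcal/mol and four in five fall between +3.8 kcal/mol and +4.7 kcal/mol; the step told here stands inside that range. The finer rule puts the reaction energy with zero-point energy of a further step of the class at its electronic reaction energy plus 4.1 kcal/mol, margin 0.6 kcal/mol, as far as that range reaches from the median; the two margins come from how far the corrections scatter; the error of the level itself is in neither. Here the rule by the count of molecules yields -25.9 kcal/mol and the calculation -26.1 kcal/mol: a gap of 0.2 kcal/mol, inside that rule's margin of 1.1 kcal/mol. With the class known, -30.4 kcal/mol plus 4.1 kcal/mol comes to -26.3 kcal/mol, which leaves 0.2 kcal/mol to the computed -26.1 kcal/mol, inside the class's margin of 0.6 kcal/mol; here the two rules come equally near.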